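What could the forecaster see, and what was hidden from it? It saw the drawn structures, the list of bonds that change, and the method to be used. It saw no energy, no length and no bond order. The starting material is `C[Si](C)(C)/[CH:4]=[CH:7]/[O:2][CH2:1]/[CH:6]=[CH:5]\C`, and the product is `C[Si](C)(C)[C@@H:4]([C@H:5](C)[CH:6]=[CH2:1])[CH:7]=[O:2]`. In the starting material O2 links a vinyl part, C4 and C7, to an allyl part, C1, C6 and C5. A trimethylsilyl group stands on C4 and a methyl group on C5. Reading the two drawings side by side, C4-C5 forms and O2-C1 breaks. C7-O2 rises to a double bond, giving the aldehyde, and C1-C6 rises to a double bond, giving the terminal alkene. C4-C7 drops to a single bond, and C6-C5 drops to a single bond as well. The reacting atoms form a ring of six at the saddle point, in the boat shape.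

From this the forecaster reasoned toward a barrier. It thought that a cyclic shift with delocalised electrons should cost a moderate amount of energy. The forecaster argued that the boat would bring the methyl group on C5 into contact with the vinyl ether part, and it expected this to put the boat above a chair. The forecaster assumed that the methyl and silyl groups would add to the cost, so it expected a value above its own figure for the unsubstituted chair. On geometry, the forecaster pictured the breaking carbon-oxygen bond as only stretched, while it expected the forming carbon-carbon bond to be still long. It thought that the boat should make the forming bond somewhat longer than in a chair. The forecaster judged that the bond reorganisation would stand about midway.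

What has to be known first is the geometry at the saddle point. How far apart are the two carbons that are to be joined? The optimised structure has a C4-C5 distance of 2.50 Å at the transition state, to be set against a C4-C5 distance of 1.56 Å at the product end of the path. On this distance, the blind forecast of 2.28 Å for C4-C5 at the transition state is 0.22 Å shorter than the calculated value. And the bond to oxygen, how far has it been pulled? The path starts with an O2-C1 distance of 1.43 Å at the reactant end of the path, and the saddle point shows an O2-C1 distance of 2.04 Å at the transition state. The forecast of 1.95 Å for O2-C1 is 0.09 Å shorter than the calculated value and counts as a hit.

Lengths alone do not tell how much bonding is left, so a measure of bonding is needed. For that measure, the bond orders are of Wiberg's kind, in the IAO basis and the charges are IAO charges, at B3LYP-D3(BJ)/def2-SVP. By this measure the saddle point carries a C4-C5 bond order of 0.26 at the transition state and an O2-C1 bond order of 0.34. Stated as progress, C4-C5 has covered 27% of the way to its product bond order, whereas O2-C1 has covered 63% of the way to its product bond order. What of the four bonds that only change their order? Among them are found a C7-O2 bond order of 1.44 and a C1-C6 bond order of 1.44. The other pair shows a C4-C7 bond order of 1.48 and a C6-C5 bond order of 1.50. Does the oxygen take up charge on the way? The analysis has O2 with a charge of -0.32 e at the reactant end of the path and O2 with a charge of -0.43 e at the transition state. Where, then, does the saddle point lie between the two ends? In the calculation, the two forming and breaking bonds have made 45% of their change in bond order on average. As to its place on the path, the blind forecast that the transition state would be central holds: this is a central transition state.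

The remaining question is how high the saddle point stands. A convention must be fixed beforehand: what follows is electronic energy at ωB97M-V/def2-TZVP on geometries from B3LYP-D3(BJ)/def2-SVP in the gas phase wherever nothing else is named, with each barrier counted from the reactant at its lowest located minimum. Where does the reaction end in energy? The rearrangement has a -14.4 kcal/mol reaction energy in electronic energy between the separate, relaxed molecules of the two sides at ωB97M-V/def2-TZVP//B3LYP-D3(BJ)/def2-SVP in the gas phase. How much does the answer for the climb depend on the functional? One of the other methods yields a barrier in electronic energy above the reactant at its lowest located minimum at PBE0-D3(BJ)/def2-TZVP//B3LYP-D3(BJ)/def2-SVP in the gas phase that comes to 35.0 kcal/mol. Another yields a barrier in electronic energy above the reactant at its lowest located minimum at M06-2X/def2-TZVP//B3LYP-D3(BJ)/def2-SVP in the gas phase that comes to 40.4 kcal/mol. The reference method arrives at a barrier in electronic energy above the reactant at its lowest located minimum at ωB97M-V/def2-TZVP//B3LYP-D3(BJ)/def2-SVP in the gas phase that comes to 38.8 kcal/mol. Against that figure, the blind forecast of 30.0 kcal/mol for the barrier in electronic energy above the reactant at its lowest located minimum at ωB97M-V/def2-TZVP//B3LYP-D3(BJ)/def2-SVP in the gas phase lies 8.8 kcal/mol under the calculated value.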